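Looking at `CC/[N+:5]([O-:6])=[CH:3]/c1ccccc1.CO[C:8]#[CH:4]>>CC[N:5]1[O:6][C:8](OC)=[CH:4][C@H:3]1c1ccccc1`, I count two bonds to make, C3-C4 and O6-C8, and none that breaks outright. The step drawn here, read from left to right, is a 1,3-dipolar cycloaddition of a nitrone to an alkyne. On the left, C3 carries the phenyl ring and one hydrogen and is double-bonded to N5. N5 carries the ethyl group and the oxygen O6; it bears the positive charge and O6 the negative one. In the alkyne, C4 is the end carbon with its hydrogen, and C8 carries the methoxy group. C3 has to reach C4, and O6 has to reach C8. C3-N5 drops to a single bond. C4-C8 is a triple bond on the left and a double bond on the right. The product holds a ring of five atoms, N5, O6, C8, C4 and C3, with the methoxy group still on C8, the phenyl ring on C3 and the ethyl group on N5.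

At the saddle point the reacting atoms form a ring of five atoms. That structure and the minima on both sides were optimised at B3LYP-D3(BJ)/def2-SVP, in the gas phase, and every other level here is a single point on those structures. How high is this barrier? How much does the figure depend on the level chosen? And how much energy comes out once the ring is closed?

Unless something else is named, barriers are counted from the separated molecules and given in electronic energy, in the gas phase, at B3LYP-D3(BJ)/def2-SVP. Start with the level that keeps the functional and takes another basis set: in electronic energy in the gas phase, the change from B3LYP-D3(BJ)/def2-SVP to B3LYP-D3(BJ)/def2-TZVP//B3LYP-D3(BJ)/def2-SVP raises the barrier, counted from the separated molecules, by 5.2 kcal/mol. For the second single point, in electronic energy in the gas phase, the change from B3LYP-D3(BJ)/def2-SVP to B3LYP/6-31G(d)//B3LYP-D3(BJ)/def2-SVP raises the barrier, counted from the separated molecules, by 8.0 kcal/mol. For the third, a different functional with its own basis set, in electronic energy in the gas phase, the change from B3LYP-D3(BJ)/def2-SVP to M06-2X/6-311+G(d,p)//B3LYP-D3(BJ)/def2-SVP raises the barrier, counted from the separated molecules, by 4.4 kcal/mol.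

Now the barriers themselves, in that order. The starting figure is a barrier of 10.5 kcal/mol above the separated molecules, in electronic energy at B3LYP-D3(BJ)/def2-SVP in the gas phase. The first single point puts the saddle point at a barrier of 15.7 kcal/mol above the separated molecules, in electronic energy at B3LYP-D3(BJ)/def2-TZVP//B3LYP-D3(BJ)/def2-SVP in the gas phase. The second brings a barrier of 18.5 kcal/mol above the separated molecules, in electronic energy at B3LYP/6-31G(d)//B3LYP-D3(BJ)/def2-SVP in the gas phase. The third brings a barrier of 14.9 kcal/mol above the separated molecules, in electronic energy at M06-2X/6-311+G(d,p)//B3LYP-D3(BJ)/def2-SVP in the gas phase.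

Then the other end of the path, the closed ring, through the same four levels. At the start of the list stands a -51.4 kcal/mol reaction energy between the separate, relaxed molecules of the two sides, in electronic energy at B3LYP-D3(BJ)/def2-SVP in the gas phase. Next comes a -44.8 kcal/mol reaction energy between the separate, relaxed molecules of the two sides, in electronic energy at B3LYP-D3(BJ)/def2-TZVP//B3LYP-D3(BJ)/def2-SVP in the gas phase. The second single point has a -46.7 kcal/mol reaction energy between the separate, relaxed molecules of the two sides, in electronic energy at B3LYP/6-31G(d)//B3LYP-D3(BJ)/def2-SVP in the gas phase. The list ends with a -53.0 kcal/mol reaction energy between the separate, relaxed molecules of the two sides, in electronic energy at M06-2X/6-311+G(d,p)//B3LYP-D3(BJ)/def2-SVP in the gas phase.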